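`CC(=O)/[CH:4]=[N+:6](\C)[CH2-:5].C[C:3]#[C:1]C(F)F`

I look at the groups on the reacting atoms. An acetyl group sits on C4. N6 carries a methyl group and the formal positive charge. C5 is a bare methylene end with the formal negative charge. On the alkyne, C3 bears a methyl group and C1 bears a difluoromethyl group. Now the whole step as drawn: `CC(=O)/[CH:4]=[N+:6](\C)[CH2-:5].C[C:3]#[C:1]C(F)F>>CC(=O)[C@H:4]1[N:6](C)[CH2:5][C:1](C(F)F)=[C:3]1C`. As drawn, from left to right, this step is a 1,3-dipolar cycloaddition of an azomethine ylide to an alkyne.

I read off the changes. C4-C3 forms, and C5-C1 forms. C3-C1 is drawn triple on the left and double on the right, and C4-N6 goes from double to single. The product has a five-membered ring that holds the nitrogen.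

How high is the climb? I start with what one would expect from the structures. The forecaster reasoned that the acetyl group would delocalize charge and make the dipole somewhat less reactive. The forecaster judged the alkyne to be essentially an unactivated triple bond. The difluoromethyl group was thought to be only mildly electron withdrawing. Neither partner should be strongly activated. The forecaster concluded that the filled orbital of the ylide would donate into the empty orbital of the alkyne. The end of the path should release plenty of energy. The forecaster reasoned that two sigma bonds would replace one alkyne pi bond and the weak pi bonding of the ylide. Loss of the acetyl conjugation should temper that release.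

Now I need an energy. Unless the sentence names something else, read every energy as electronic energy at ωB97M-V/def2-TZVP on geometries from B3LYP-D3(BJ)/def2-SVP in the gas phase and every barrier as measured from the complex of the two partners. For this saddle point the calculation arrives at a 9.4 kcal/mol barrier at ωB97M-V/def2-TZVP//B3LYP-D3(BJ)/def2-SVP in the gas phase, in electronic energy, above the complex of the two partners. On the height of the climb, the blind forecast of 13.0 kcal/mol for the barrier in electronic energy above the complex of the two partners at ωB97M-V/def2-TZVP//B3LYP-D3(BJ)/def2-SVP in the gas phase came out 3.6 kcal/mol too high.

I keep the geometries and change the level. The barrier in electronic energy above the complex of the two partners in the gas phase, always with the saddle point and the minima on both sides as optimised at B3LYP-D3(BJ)/def2-SVP, comes to 9.0 kcal/mol at B3LYP-D3(BJ)/def2-SVP, 8.6 kcal/mol at M06-2X/6-31G(d), 10.8 kcal/mol at ωB97X-D/def2-TZVP and 9.4 kcal/mol at ωB97M-V/def2-TZVP. I set each one against the level of the geometry. From B3LYP-D3(BJ)/def2-SVP to M06-2X/6-31G(d)//B3LYP-D3(BJ)/def2-SVP the barrier, counted from the complex of the two partners, moves by 0.4 kcal/mol: the two values count as about the same; both barriers are in electronic energy in the gas phase. I take the other one. From B3LYP-D3(BJ)/def2-SVP to ωB97X-D/def2-TZVP//B3LYP-D3(BJ)/def2-SVP the barrier, counted from the complex of the two partners, rises by 1.8 kcal/mol; both barriers are in electronic energy in the gas phase.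

I have one more thing to vary. Going from the gas phase to a conductor-like polarizable continuum model of acetonitrile at B3LYP-D3(BJ)/def2-SVP, in electronic energy, moves the barrier, counted from the complex of the two partners, by 0.1 kcal/mol: the two values count as about the same. I try the second model of that solvent. Going from the gas phase to the SMD (solvation model based on density) continuum model of acetonitrile at B3LYP-D3(BJ)/def2-SVP, in electronic energy, moves the barrier, counted from the complex of the two partners, by 0.3 kcal/mol: the two values count as about the same. I switch solvent. Going from the gas phase to a conductor-like polarizable continuum model of toluene at B3LYP-D3(BJ)/def2-SVP, in electronic energy, moves the barrier, counted from the complex of the two partners, by 0.1 kcal/mol: the two values count as about the same. One model remains. Going from the gas phase to the SMD (solvation model based on density) continuum model of toluene at B3LYP-D3(BJ)/def2-SVP, in electronic energy, moves the barrier, counted from the complex of the two partners, by 0.4 kcal/mol: the two values count as about the same.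

Where does the step lead? The path closes with a -55.6 kcal/mol reaction energy at B3LYP-D3(BJ)/def2-SVP in the gas phase, in electronic energy, between the minima at the two ends of the path. The step delivers a -63.7 kcal/mol reaction energy at ωB97M-V/def2-TZVP//B3LYP-D3(BJ)/def2-SVP in the gas phase, in electronic energy, between the minima at the two ends of the path. The blind forecast of -52.0 kcal/mol for the reaction energy in electronic energy between the minima at the two ends of the path at ωB97M-V/def2-TZVP//B3LYP-D3(BJ)/def2-SVP in the gas phase came out 11.7 kcal/mol too high.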